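How far along its path does the saddle point of this step lie, and where does that stand among the other steps of its class?

At the reactant end of the path, before any bond has started to change, there are two molecules, and the reaction as drawn is `C[C:8](C)=[O+:3][O-:7].C[OH:1]>>C[C:8](C)([O:3][OH:7])[O:1]C`. As drawn, from left to right, this step is a gas-phase addition of the O-H bond of a single water or alcohol molecule across a carbonyl oxide.

The carbonyl oxide on the left is a chain of three heavy atoms: C8, O3 and O7. C8 is doubly bonded to O3 and carries two methyl groups; it has no hydrogen of its own. O3 is the middle atom of the chain and bears the formal positive charge. O7 is the end atom, bonded to O3 alone, and bears the formal negative charge. O3 and O7 carry no carbon group besides C8. The second molecule is methanol: O1 carries one methyl group and H1.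

Reading across the arrow, C8-O1 forms, so the oxygen of methanol ends up on the carbon of the carbonyl oxide. O1-H1 breaks and O7-H1 forms, so H1 passes from O1 to O7. Two bonds form and one breaks in the same step. C8-O3 drops to a single bond.

The product, as drawn, has no formal charge on any atom: those on O3 and O7 are gone. C8 now has four neighbours, namely its two methyl groups, O1 and O3. O1 keeps its methyl group and is now the oxygen of a methoxy group on C8. O7 carries the former H1, and O3, O7 and H1 make up a hydroperoxy group, also on C8. The link between O3 and O7 stands on both sides of the arrow. The carbon C8 thus ends as a centre bearing two methyl groups, a methoxy group and a hydroperoxy group.

How high is the saddle point on the way from one side of the arrow to the other, and how far have C8-O1, O7-H1 and O1-H1 come when the path reaches it?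

At B3LYP-D3(BJ)/def2-SVP in the gas phase: electronic energies, counted from the complex of the two partners; a bond's progress is the share made of its change in Wiberg bond order between the path's two ends. 8.3 kcal/mol up to the saddle point, -27.4 kcal/mol from end to end of the path. The saddle point has C8-O1 at 2.04 Å (bond order 0.31), O7-H1 at 1.42 Å (bond order 0.31) and O1-H1 at 1.09 Å (bond order 0.58). On the mean the three forming and breaking bonds have come 27% of their way at the saddle point; the 79 steps of its class computed alike show a median of 27%, eight of ten between 20% and 32%: this step lies inside that span. These steps split at their median reaction energy, -31.0 kcal/mol: the more downhill half has its saddle points at a median of 23%, the other half at 29%: in this class the bonds have come less far at the saddle points of the more downhill steps; this step is of the less downhill half. The 167 classes computed alike, cut in three by their median reaction energies: in the most downhill third (-107.9 kcal/mol to -35.0 kcal/mol) the classes' saddle points lie at a median of 26%, in the middle third at 39%, in the third at the uphill end (-7.8 kcal/mol to +38.4 kcal/mol) at 51%; this step's class, at -31.0 kcal/mol, is of the middle third; for related steps textbooks know this direction, the more downhill the earlier the saddle point, as the Hammond postulate. On a next step of this step's class allow for 7 points to either side of the class's median: eight of ten or more of its steps lie within that; less far the more downhill that next step is.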